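I look at the drawn reaction: `c1ccc2nc(N(/N=C/c3ccccc3OC)C[CH:3]=[CH2:5])c(=O)n(CC=C)c2c1.c1cc(ccc1[C:2]#[N+:7][O-:9])F>>c12nc(N(/N=C/c3c(cccc3)OC)C[C@@H:3]3[CH2:5][C:2](=[N:7][O:9]3)c3ccc(F)cc3)c(=O)n(CC=C)c1cccc2`. On the left stand two molecules. The substrate carries two allyl groups. One sits on a ring nitrogen and is drawn unchanged. The other sits on the nitrogen outside the ring and holds the labelled alkene, with C5 as its terminal methylene carbon. The fluorophenyl nitrile oxide carries its ring on C2. C2 is joined to N7 by a triple bond, and N7 is bonded to O9. On the right, the product holds a new five-membered ring. C5-C2 forms. C3-O9 forms. C5-C3 turns into a single bond. C2-N7 is drawn as a double bond in the product.

In kind, the step is a cycloaddition of a nitrile oxide to a terminal alkene.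

Now the forecast. The forecaster saw the structures, the bonds that change, the method and what was asked, and no number. The forecaster judged the alkene to be essentially unactivated. It expected a barrier like that of a simple propene-type partner. The forecaster judged the para-fluorine to have little effect on that barrier. The forecaster pictured the aromatic rings of the substrate in contact with the fluorophenyl ring at the transition state. It reasoned that this attraction should bring its estimate slightly down. The forecaster assumed that a strong release of energy would give an early transition state with both new bonds long. The forecaster expected C5-C2 to be the more advanced of the two, since C5 would be unhindered and C2 would be the main site of orbital overlap. It expected C3-O9 to be the longer bond, since the substituent would sit on C3.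

I turn to the calculation.

Behind both geometries and energies stands a neural network potential, OrbMol v2. The potential approximates ωB97M-V/def2-TZVPD. Energies and geometries both carry a correction from a small network taught on similar steps at the potential's target DFT level. The scale is gas-phase electronic energy, from the separated molecules.

I take the height of the step next. The calculation gives a 9.6 kcal/mol barrier. The blind forecast of 8.0 kcal/mol for the barrier lies 1.6 kcal/mol under the calculated value. For the whole step I get a -55.4 kcal/mol reaction energy, between the separated, relaxed molecules of both sides. The barrier belongs to one starting conformer.

Now I ask how far each bond has changed. GFN2-xTB provided both the charges and the Wiberg bond orders. The two new bonds show a C5-C2 bond order of 0.27 in the transition structure and a C3-O9 bond order of 0.18. The bonds of the alkene and the nitrile oxide carry a C5-C3 bond order of 1.69, a C2-N7 bond order of 2.07 and an N7-O9 bond order of 1.38.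

Which way does charge move between the two molecules? The substrate has given up electron density at the transition state, and the fluorophenyl nitrile oxide has taken up electron density at the transition state.

Distances are what I check next. In the product I find C5-C2 of length 1.50 Å at the end of the path and C3-O9 measuring 1.44 Å in the path's last minimum. Now I go to the saddle point itself. The carbon-carbon bond shows C5-C2 at 2.14 Å in the transition state. The guess of 2.25 Å for C5-C2 is 0.11 Å longer than the calculated value. The carbon-oxygen bond shows C3-O9 at 2.31 Å in the transition structure. The forecast of 2.42 Å for C3-O9 is 0.11 Å longer than the calculated value.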